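`C[c:5]1c(=O)o[cH:9][cH:6][cH:8]1.FC(F)(F)[C:3]#[CH:1]`

Start with the drawing. C5 carries a methyl group and sits next to the lactone carbonyl carbon, while C9 carries one hydrogen and sits on the ring oxygen. On the alkyne, C3 carries the trifluoromethyl group and C1 is the terminal carbon with its hydrogen. The step as drawn: `C[c:5]1c(=O)o[cH:9][cH:6][cH:8]1.FC(F)(F)[C:3]#[CH:1]>>C[C@:5]12C(=O)O[C@H:9]([CH:6]=[CH:8]1)[C:3](C(F)(F)F)=[CH:1]2`.

The step drawn here, read from left to right, is a Diels-Alder reaction of a 2-pyrone with an alkyne.

Two new bonds form, C5-C1 and C9-C3, and C8-C6 rises to a double bond, while C5-C8 and C6-C9 drop to single bonds and C1-C3 drops from a triple to a double bond.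

The forecaster reasoned that the trifluoromethyl group would make the alkyne an electron-poor partner. It thought the ring would have to give up delocalization and pucker at C5 and C9. The forecaster expected the methyl group on C5 to add slight resistance. It also thought alkynes less reactive than comparable alkenes. The forecaster expected a barrier above the easiest cycloadditions and below that of an unactivated alkyne. For the overall energy, the forecaster reasoned that two sigma bonds replacing two pi bonds would release plenty of energy, and that the lost delocalization and the bicyclic bridge would take back part of it.

Now the calculation. What follows is electronic energy at ωB97M-V/def2-TZVP on geometries from B3LYP-D3(BJ)/def2-SVP in the gas phase wherever nothing else is named, with each barrier counted from the separated molecules. The saddle point stands at a barrier in electronic energy above the separated molecules at ωB97M-V/def2-TZVP//B3LYP-D3(BJ)/def2-SVP in the gas phase that comes to 18.5 kcal/mol. The blind forecast of 27.0 kcal/mol for the barrier in electronic energy above the separated molecules at ωB97M-V/def2-TZVP//B3LYP-D3(BJ)/def2-SVP in the gas phase was 8.5 kcal/mol too high.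

Next, the kind of energy. With zero-point energy included, the calculation has a barrier in electronic energy with zero-point energy above the separated molecules at ωB97M-V/def2-TZVP//B3LYP-D3(BJ)/def2-SVP in the gas phase that comes to 19.2 kcal/mol. Going from electronic energy to electronic energy with zero-point energy at B3LYP-D3(BJ)/def2-SVP in the gas phase moves the barrier, counted from the separated molecules, by 0.7 kcal/mol, which counts as about the same.

The enthalpy of activation is the enthalpy of the saddle point minus that of the separated molecules, with zero-point and thermal vibrational energy included. Here that means a barrier in enthalpy above the separated molecules at ωB97M-V/def2-TZVP//B3LYP-D3(BJ)/def2-SVP in the gas phase that comes to 18.7 kcal/mol. Going from electronic energy to enthalpy at B3LYP-D3(BJ)/def2-SVP in the gas phase moves the barrier, counted from the separated molecules, by 0.2 kcal/mol, which counts as about the same.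

The harmonic treatment yields a barrier in free energy (harmonic, 1 atm) above the separated molecules at ωB97M-V/def2-TZVP//B3LYP-D3(BJ)/def2-SVP in the gas phase that comes to 31.6 kcal/mol. Going from electronic energy to free energy (harmonic, 1 atm) at B3LYP-D3(BJ)/def2-SVP in the gas phase raises the barrier, counted from the separated molecules, by 13.1 kcal/mol. Treating the low modes after Grimme yields a barrier in free energy (low modes after Grimme, 1 atm) above the separated molecules at ωB97M-V/def2-TZVP//B3LYP-D3(BJ)/def2-SVP in the gas phase that comes to 32.3 kcal/mol.

Then the standard state. The harmonic figure becomes a barrier in free energy (harmonic, 1 M) above the separated molecules at ωB97M-V/def2-TZVP//B3LYP-D3(BJ)/def2-SVP in the gas phase that comes to 29.7 kcal/mol. The Grimme figure becomes a barrier in free energy (low modes after Grimme, 1 M) above the separated molecules at ωB97M-V/def2-TZVP//B3LYP-D3(BJ)/def2-SVP in the gas phase that comes to 30.4 kcal/mol. Going from electronic energy to free energy (harmonic, 1 M) at B3LYP-D3(BJ)/def2-SVP in the gas phase raises the barrier, counted from the separated molecules, by 11.2 kcal/mol.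

Now the level of theory, on unchanged geometries. With the saddle point and the minima on both sides kept as optimised at B3LYP-D3(BJ)/def2-SVP, the barrier in electronic energy above the separated molecules in the gas phase comes to 14.4 kcal/mol at B3LYP-D3(BJ)/def2-SVP, 18.9 kcal/mol at M06-2X/def2-TZVP, 17.9 kcal/mol at ωB97X-D/def2-SVP, 21.5 kcal/mol at ωB97X-D/def2-TZVP and 18.5 kcal/mol at ωB97M-V/def2-TZVP. Against the geometry's own level, the shifts run as follows. Going from B3LYP-D3(BJ)/def2-SVP to M06-2X/def2-TZVP//B3LYP-D3(BJ)/def2-SVP, in electronic energy in the gas phase, raises the barrier, counted from the separated molecules, by 4.5 kcal/mol. Likewise, going from B3LYP-D3(BJ)/def2-SVP to ωB97X-D/def2-SVP//B3LYP-D3(BJ)/def2-SVP, in electronic energy in the gas phase, raises the barrier, counted from the separated molecules, by 3.5 kcal/mol. Finally, going from B3LYP-D3(BJ)/def2-SVP to ωB97X-D/def2-TZVP//B3LYP-D3(BJ)/def2-SVP, in electronic energy in the gas phase, raises the barrier, counted from the separated molecules, by 7.1 kcal/mol.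

Last, where the step leads. The path ends with a reaction energy of -39.3 kcal/mol in electronic energy between the minima at the two ends of the path at ωB97M-V/def2-TZVP//B3LYP-D3(BJ)/def2-SVP in the gas phase. The same ends show a reaction energy of -35.1 kcal/mol in electronic energy between the minima at the two ends of the path at B3LYP-D3(BJ)/def2-SVP in the gas phase. The two sides show a reaction energy of -45.0 kcal/mol in electronic energy between the separate, relaxed molecules of the two sides at ωB97M-V/def2-TZVP//B3LYP-D3(BJ)/def2-SVP in the gas phase. The blind forecast of -32.0 kcal/mol for the reaction energy in electronic energy between the separate, relaxed molecules of the two sides at ωB97M-V/def2-TZVP//B3LYP-D3(BJ)/def2-SVP in the gas phase was 13.0 kcal/mol too high.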